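The bonds that have to be made and broken can be read from the labels in `N#C[C@H:1]1[C:2](=O)[CH:6]=[C:5]1c1ccco1>>N#C/[CH:1]=[C:5](/c1ccco1)[CH:6]=[C:2]=O`. C2-C1 breaks, and with it the four-membered ring of C1, C2, C6 and C5 opens. No new bond joins atoms that were apart. The remaining changes lie in bonds that already exist: C2-C6 rises to a double bond, C5-C1 rises to a double bond, and C6-C5 drops to a single bond. C2 keeps its oxygen, and in the product it is bonded to that oxygen and to C6 by double bonds. C1 carries the cyano group on both sides of the arrow, and C5 carries the furan ring. As drawn, from left to right, this step is an electrocyclic ring opening of a cyclobutenone to a vinylketene.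

The saddle point between these two structures and the minima on both sides were optimised at B3LYP-D3(BJ)/def2-SVP; every other level here is a single point on those geometries. Two questions stay open for this step. How high is the barrier at each level, and how far does that number differ from one level to the next? And what does the reaction energy come to at each level? The level is B3LYP-D3(BJ)/def2-SVP in the gas phase and the energies are given in electronic energy, unless something else is named; a barrier is counted from the minimum at the reactant end of the path.

The reference value belongs to the level of the geometry: the path from the cyclobutenone to the vinylketene passes over a 20.7 kcal/mol barrier in electronic energy above the minimum at the reactant end of the path at B3LYP-D3(BJ)/def2-SVP in the gas phase. Now the single points, taken one functional after another and, within a functional, one basis set after another. The first of them places the saddle point at a 24.4 kcal/mol barrier in electronic energy above the minimum at the reactant end of the path at M06-2X/6-31G(d)//B3LYP-D3(BJ)/def2-SVP in the gas phase. Keeping that functional and exchanging the basis set gives a 22.8 kcal/mol barrier in electronic energy above the minimum at the reactant end of the path at M06-2X/def2-TZVP//B3LYP-D3(BJ)/def2-SVP in the gas phase. The next functional, on that same basis set, comes to a 21.8 kcal/mol barrier in electronic energy above the minimum at the reactant end of the path at PBE0-D3(BJ)/def2-TZVP//B3LYP-D3(BJ)/def2-SVP in the gas phase. The final single point, with its own functional and its own basis set, brings a 24.6 kcal/mol barrier in electronic energy above the minimum at the reactant end of the path at ωB97X-D/6-311+G(d,p)//B3LYP-D3(BJ)/def2-SVP in the gas phase.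

Now the reaction energies, in the same order, for the step from the four-membered ring to the open chain. The level of the geometry has a reaction energy of -7.0 kcal/mol in electronic energy between the minima at the two ends of the path at B3LYP-D3(BJ)/def2-SVP in the gas phase. The first single point gives a reaction energy of -4.7 kcal/mol in electronic energy between the minima at the two ends of the path at M06-2X/6-31G(d)//B3LYP-D3(BJ)/def2-SVP in the gas phase, and the second gives a reaction energy of -7.2 kcal/mol in electronic energy between the minima at the two ends of the path at M06-2X/def2-TZVP//B3LYP-D3(BJ)/def2-SVP in the gas phase. The third yields a reaction energy of -3.6 kcal/mol in electronic energy between the minima at the two ends of the path at PBE0-D3(BJ)/def2-TZVP//B3LYP-D3(BJ)/def2-SVP in the gas phase, and the fourth yields a reaction energy of -3.2 kcal/mol in electronic energy between the minima at the two ends of the path at ωB97X-D/6-311+G(d,p)//B3LYP-D3(BJ)/def2-SVP in the gas phase.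

What remains is the size and sign of each difference from the level of the geometry, barrier by barrier, in the order already used. Set against B3LYP-D3(BJ)/def2-SVP, M06-2X/6-31G(d)//B3LYP-D3(BJ)/def2-SVP raises the barrier, counted from the minimum at the reactant end of the path, by 3.7 kcal/mol, both in electronic energy in the gas phase. For the second single point, set against B3LYP-D3(BJ)/def2-SVP, M06-2X/def2-TZVP//B3LYP-D3(BJ)/def2-SVP raises the barrier, counted from the minimum at the reactant end of the path, by 2.1 kcal/mol, both in electronic energy in the gas phase. For the third, set against B3LYP-D3(BJ)/def2-SVP, PBE0-D3(BJ)/def2-TZVP//B3LYP-D3(BJ)/def2-SVP raises the barrier, counted from the minimum at the reactant end of the path, by 1.2 kcal/mol, both in electronic energy in the gas phase. For the fourth, set against B3LYP-D3(BJ)/def2-SVP, ωB97X-D/6-311+G(d,p)//B3LYP-D3(BJ)/def2-SVP raises the barrier, counted from the minimum at the reactant end of the path, by 3.9 kcal/mol, both in electronic energy in the gas phase.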